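As drawn, `C[C:1]1=[CH:11][CH2:5][CH:7]=[C:6](c2ccco2)[CH2:8]1>>C[c:1]1[cH:11][cH:5][cH:7][c:6](-c2ccco2)[cH:8]1.[H][H]` carries a methyl group on C1 and a furan ring on C6, and both of these ring carbons are bonded to C8. The step drawn here, read from left to right, is a loss of dihydrogen from a cyclohexa-1,4-diene to an arene.

The reactant `C[C:1]1=[CH:11][CH2:5][CH:7]=[C:6](c2ccco2)[CH2:8]1` is a ring of six carbon atoms with two double bonds, C11-C1 and C6-C7. Between them stand two methylene carbons, C5 and C8, each bearing two hydrogens, of which H5 on C5 and H8 on C8 are the ones that leave. C5 and C8 are separated by two ring atoms along either path: C11 and C1 along one, C7 and C6 along the other. C8 is the methylene carbon flanked by both substituted ring carbons, whereas C5 is flanked by C11 and C7, each of which bears a single hydrogen. The furan ring is joined to C6 through its carbon next to oxygen, and none of its bonds appears among those that change.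

Two bonds break, H5-C5 and C8-H8, and one new bond forms, H5-H8, joining two hydrogens that start on different carbons. The ring bonds change as well. C5-C11, C5-C7, C1-C8 and C8-C6, all drawn single in the reactant, gain double-bond character. C11-C1 and C6-C7, drawn double in the reactant, give up double-bond character. The products are dihydrogen, `[H][H]`, and `C[c:1]1[cH:11][cH:5][cH:7][c:6](-c2ccco2)[cH:8]1`, in which the carbon ring is a benzene ring: C5 and C8 each retain one hydrogen, and the methyl group and the furan ring stand meta to each other.

Electronic energies in the gas phase, barriers from the reactant at its lowest located minimum; both levels on geometries from B3LYP-D3(BJ)/def2-SVP. -1.1 kcal/mol: by so much this step's barrier moves from M06-2X/def2-TZVP, 53.0 kcal/mol, to ωB97M-V/def2-TZVP, 51.9 kcal/mol. Of its class 83 steps are computed alike: for them that move has a median of -0.7 kcal/mol, and eight of ten lie between -0.9 kcal/mol and -0.4 kcal/mol: this step lies under the lower end of that span. What to allow for on a next step of this class computed alike: 0.3 kcal/mol around the barrier at M06-2X/def2-TZVP with the class's median added, as in eight of ten or more of these steps. This step's own sum, 52.3 kcal/mol, misses its barrier at ωB97M-V/def2-TZVP by 0.4 kcal/mol: more than the allowance; with nothing added the two barriers lie 1.1 kcal/mol apart; this step is one of the 83 steps counted.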